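In `CC[N:1]=[N+:8]=[N-:6].COC(=O)OC[C:7]#[CH:3]>>CC[n:1]1[n:8][n:6][c:7](COC(=O)OC)[cH:3]1`, an ethyl group sits on N1 at one end of the azide, N6 at the other end bears no substituent, C3 at the end of the alkyne bears one hydrogen, and C7 bears a methylene group that leads through oxygen to a methyl carbonate. As drawn, from left to right, this step is a 1,3-dipolar cycloaddition of an azide to an alkyne. Ethyl azide is an open chain of three nitrogens, N1, N8 and N6, with a formal positive charge on the central N8 and a formal negative charge on N6. The second molecule is an alkyne with its triple bond between C3 and C7; its carbonate end is a carbonyl carbon with two single-bonded oxygens, one joined to the methylene and one to a methyl group. The right side holds one neutral molecule, a triazole, whose five-membered ring contains N1, N8, N6, C7 and C3. Two bonds are new: N1-C3 and N6-C7. No bond drawn on the left is gone from the right, and C3-C7 and N8-N6 both lie in the ring. The ethyl group and the carbonate side chain stand on ring atoms with C3 between them. The geometries come from B3LYP-D3(BJ)/def2-SVP and stay the same at both levels; the comparison is of electronic energies in the gas phase; each reaction energy is taken between the separate, relaxed molecules of the two sides. The reaction energy of this step is -79.8 kcal/mol at B3LYP-D3(BJ)/def2-SVP, -71.5 kcal/mol at B3LYP-D3(BJ)/def2-TZVP; the shift is +8.3 kcal/mol. Among the 427 steps counted for this class, the same change of level shifts the reaction energy by +8.2 kcal/mol in the median, by +7.1 kcal/mol to +9.3 kcal/mol in eight of ten; this step is among those counted and lies inside that span. On a further step of the class, add 8.2 kcal/mol to its reaction energy at B3LYP-D3(BJ)/def2-SVP to estimate the one at B3LYP-D3(BJ)/def2-TZVP, with a margin of 1.1 kcal/mol, as far as that span reaches from the median; the margin is on the shift between the two levels alone, not on how accurate either level is. Applied to this step, the rule turns -79.8 kcal/mol into -71.6 kcal/mol (plus 8.2 kcal/mol); the calculation at B3LYP-D3(BJ)/def2-TZVP has -71.5 kcal/mol; the difference, 0.1 kcal/mol, is inside the margin.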